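`[CH2:2]1[CH2:1][CH2:7][CH2:6][CH2:4][N:8]1/[CH:3]=[CH:5]/N=N/c1ccc(cc1)C(=O)OCC`

A: This one has two rings, a benzene ring and a saturated ring holding N8, joined by a long chain: `[CH2:2]1[CH2:1][CH2:7][CH2:6][CH2:4][N:8]1/[CH:3]=[CH:5]/N=N/c1ccc(cc1)C(=O)OCC`.

B: From the benzene ring the chain runs through an azo group to C5, then across the double bond to C3, and C3 bonds to N8. An ethyl ester sits at the opposite position of the benzene ring.

A: What moves here?

B: No bond forms or breaks: this is a piperidine ring leaving its chair. The atoms C2-C1-C7-C6-C4-N8 fold, and the whole chain rides on N8 at the edge of that motion.

A: The neural network potential OrbMol v2 gave both geometries and energies. Between which shapes does the ring travel?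

B: The ring starts as a chair and finishes as a boat-like form.

A: The potential approximates ωB97M-V in def2-TZVPD. What does N8 do with its bonds along the way?

B: At the saddle point the angle sum at N8 comes to 360°; it is about 355° in the chair and about 360° in the boat-like form.

A: And how far does the chain tilt on N8?

B: At the saddle point the tilt about C3-N8, counted from flat, comes to about 5°.

A: How deep does the ring pucker?

B: The ring's puckering amplitude moves from 0.55 Å through 0.59 Å at the saddle to 0.73 Å.

A: What does the step cost?

B: Energies are gas-phase electronic energy, measured from the starting form. The ring crosses a barrier of 5.9 kcal/mol. The barrier rests on one starting conformer. The step ends 3.0 kcal/mol above its start. That leaves 2.9 kcal/mol for the reverse step.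

A: And what lies beyond the boat-like form?

B: This is the first leg of a ring inversion; the way on to the other chair was not computed.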